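`COC(=O)C[N+:5](=[CH2:4])[O-:3].CCC[CH:1]=[CH2:2]`

Notes to self on this cycloaddition partner pair, starting from the drawing. N5 holds three things: O3 with its formal minus charge, C4 as a bare methylene end, and a methylene that leads on to the methyl ester group. N5 itself has the formal plus charge. In the other partner, C1 carries the propyl group and C2 is a bare terminal methylene.

As drawn: `COC(=O)C[N+:5](=[CH2:4])[O-:3].CCC[CH:1]=[CH2:2]>>CCC[C@@H:1]1[O:3][N:5](CC(=O)OC)[CH2:4][CH2:2]1`

The step drawn here, read from left to right, is a 1,3-dipolar cycloaddition of a nitrone to an alkene.

Reading the two sides, two bonds form: C4-C2 and O3-C1. C4-N5 drops to a single bond, and so does C2-C1. The product ring holds O3, N5, C4, C2 and C1.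

What can one say before any energy? The forecaster reasoned that a bare carbon end would make the dipole reactive. It reasoned that the ester group would withdraw electron density only mildly through the chain. The forecaster expected a barrier typical of an unsubstituted nitrone meeting a simple terminal alkene. For the overall energy, the forecaster reasoned that two pi bonds would give way to two new single bonds. It also reasoned that the nitrone would lose its charge separation, and it expected a strongly downhill reaction.

Now the calculation. Unless something else is named, an energy here is an electronic energy at ωB97M-V/def2-TZVP on geometries from B3LYP-D3(BJ)/def2-SVP in the gas phase and a barrier is counted from the separated molecules. The step comes out with a barrier that comes to 10.4 kcal/mol in electronic energy above the separated molecules at ωB97M-V/def2-TZVP//B3LYP-D3(BJ)/def2-SVP in the gas phase. On the height of the climb, the blind forecast of 13.0 kcal/mol for the barrier in electronic energy above the separated molecules at ωB97M-V/def2-TZVP//B3LYP-D3(BJ)/def2-SVP in the gas phase proved 2.6 kcal/mol too high.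

Next question: from where is the climb counted? The two partners can also start as a complex, the minimum at the reactant end of the path. From that minimum the same saddle point has a barrier that comes to 14.3 kcal/mol in electronic energy above the complex of the two partners at ωB97M-V/def2-TZVP//B3LYP-D3(BJ)/def2-SVP in the gas phase.

Now the distance between the two zeros, taken at the geometry's own level. Counted from the complex of the two partners the barrier in electronic energy at B3LYP-D3(BJ)/def2-SVP in the gas phase is 6.7 kcal/mol higher than counted from the separated molecules. The depth of the complex is no sharp number here: in a double-zeta basis close partners borrow each other's basis functions, and that lowers both the complex and the transition state by a few kcal/mol against the separated molecules.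

Next point: the same structures, other levels. On the geometries optimised at B3LYP-D3(BJ)/def2-SVP, the saddle point's and those of the minima on both sides, the barrier in electronic energy above the separated molecules in the gas phase comes to 4.2 kcal/mol at B3LYP-D3(BJ)/def2-SVP, 6.2 kcal/mol at M06-2X/6-31G(d), 11.0 kcal/mol at M06-2X/def2-TZVP, 7.7 kcal/mol at PBE0-D3(BJ)/def2-TZVP and 10.4 kcal/mol at ωB97M-V/def2-TZVP.

Each of these can also be set against the geometry's own level. With B3LYP-D3(BJ)/def2-SVP as the reference, M06-2X/6-31G(d)//B3LYP-D3(BJ)/def2-SVP gives a barrier, counted from the separated molecules, that is 2.0 kcal/mol higher, in electronic energy in the gas phase. Next in that comparison, with B3LYP-D3(BJ)/def2-SVP as the reference, M06-2X/def2-TZVP//B3LYP-D3(BJ)/def2-SVP gives a barrier, counted from the separated molecules, that is 6.8 kcal/mol higher, in electronic energy in the gas phase. Last of the three, with B3LYP-D3(BJ)/def2-SVP as the reference, PBE0-D3(BJ)/def2-TZVP//B3LYP-D3(BJ)/def2-SVP gives a barrier, counted from the separated molecules, that is 3.5 kcal/mol higher, in electronic energy in the gas phase.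

Where does the step lead? The path closes with a reaction energy of -33.6 kcal/mol in electronic energy between the minima at the two ends of the path at ωB97M-V/def2-TZVP//B3LYP-D3(BJ)/def2-SVP in the gas phase. It also carries a reaction energy of -28.4 kcal/mol in electronic energy between the minima at the two ends of the path at B3LYP-D3(BJ)/def2-SVP in the gas phase. The step shows a reaction energy of -38.6 kcal/mol in electronic energy between the separate, relaxed molecules of the two sides at ωB97M-V/def2-TZVP//B3LYP-D3(BJ)/def2-SVP in the gas phase. The blind forecast of -31.0 kcal/mol for the reaction energy in electronic energy between the separate, relaxed molecules of the two sides at ωB97M-V/def2-TZVP//B3LYP-D3(BJ)/def2-SVP in the gas phase proved 7.6 kcal/mol too high.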